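Question: for the step `CC(C)[C:8]1=[CH:5][C@H:6](C)[N:3]=[N:7][CH2:9]1>>CC(C)[C:8](/[CH:5]=[CH:6]/C)=[CH2:9].[N:7]#[N:3]`, which bonds change, how high is the barrier, where does the transition state lie, and do the two bonds that break go one after the other?

Answer. Start with what sits on the reacting atoms. C6 carries a methyl group and one hydrogen, and it is bonded to N3. C9 is an unsubstituted methylene, and it is bonded to N7. The isopropyl group stands on C8, next to C9, and C5, which holds one hydrogen, lies between C8 and C6. The six ring atoms run C8, C5, C6, N3, N7, C9, with one double bond between C8 and C5 and another between N3 and N7. C6 and C9 are the two saturated ring positions, and the two nitrogen atoms sit between them. C5 stands next to C6 and C8 stands next to C9, so each carbon that is bonded to nitrogen has a neighbour in the C8-C5 double bond.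

Reading the two sides of the arrow gives the bookkeeping. C6-N3 breaks and C9-N7 breaks. N7-N3 rises to a triple bond. C6-C5 rises to a double bond, C8-C9 rises to a double bond, and C5-C8 drops to a single bond. Beside dinitrogen stands the diene `[CH2:9]=[C:8](/[CH:5]=[CH:6]/C)C(C)C`, with the isopropyl group still on C8.

As drawn, from left to right, this step is a retro-Diels-Alder loss of dinitrogen from a 3,6-dihydropyridazine to a diene.

Six electrons would cycle through the ring, so one would expect a path with one transition state and no intermediate. The forecaster judged that any unevenness between the two breaking bonds should be too mild to create a second phase. The forecaster thought the step should be strongly exothermic with dinitrogen as the leaving fragment. It reasoned that so large a release of energy should give an early transition state resembling the reactant. The forecaster argued that the ring would have to distort and that two single bonds would have to weaken at once. The forecaster concluded that this cost should fix the height of the barrier. The forecaster reasoned that the two breaking bonds would differ. It thought the methyl group on C6 would stabilise partial radical or cationic character at that carbon. The forecaster concluded that C6-N3 should stretch ahead of C9-N7, and that the difference should stay moderate.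

The path can now be followed from the reactant end toward the product end, and two things are read at each point: the energy and the two carbon-nitrogen bonds. Two conventions come in here. Energies are given in electronic energy at B3LYP-D3(BJ)/def2-SVP in the gas phase, unless something else is named, and a barrier is counted from the minimum at the reactant end of the path. The charges are IAO charges and the bond orders are of Wiberg's kind, in the IAO basis.

Where does the transition state lie? The transition state lies at 27% of the stretch of the path in which the bonds change. The bonds to look at there are C6-N3 and C9-N7, the two that break. 27% into the stretch of the path in which the bonds change, the electronic energy at B3LYP-D3(BJ)/def2-SVP in the gas phase stands at 9.5 kcal/mol above the minimum at the reactant end of the path; C6-N3 is 1.86 Å long (bond order 0.56), C9-N7 is 1.81 Å long (0.61).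

How high is the climb to this point? For the height of the transition state the calculation gives a barrier in electronic energy above the minimum at the reactant end of the path at B3LYP-D3(BJ)/def2-SVP in the gas phase that comes to 9.5 kcal/mol. Beside it stands a barrier in electronic energy above the minimum at the reactant end of the path at ωB97M-V/def2-TZVP//B3LYP-D3(BJ)/def2-SVP in the gas phase that comes to 13.0 kcal/mol. The blind forecast of 33.0 kcal/mol for the barrier in electronic energy above the minimum at the reactant end of the path at B3LYP-D3(BJ)/def2-SVP in the gas phase came out 23.5 kcal/mol too high.

As for the place of the transition state on the path, the blind forecast that the transition state would be early holds: judged by how far the bond changes have come, the transition state is early.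

Do C6-N3 and C9-N7 change one after the other? C6-N3 is half changed at 34% of the stretch of the path in which the bonds change, and C9-N7 is half changed at 36% of that stretch. C6-N3 and C9-N7 are about equally far along at the transition state. The blind forecast that C6-N3 would change before C9-N7 along the path does not hold: along the path C6-N3 and C9-N7 change together.

The next place to look lies on the far side of the transition state, where the same two bonds can be read again beside the energy. 77% into the stretch of the path in which the bonds change, the electronic energy at B3LYP-D3(BJ)/def2-SVP in the gas phase stands at 12.7 kcal/mol below the minimum at the reactant end of the path; C6-N3 is 2.32 Å long (bond order 0.10), C9-N7 is 2.34 Å long (0.11).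

The point at 77% of that stretch is not the path's end: its energy stands 18.4 kcal/mol above the minimum at the product end of the path. The step has a reaction energy in electronic energy between the minima at the two ends of the path at B3LYP-D3(BJ)/def2-SVP in the gas phase that comes to -31.1 kcal/mol.

How many stages does the path have? The blind forecast that the path would run in one stage holds: the path has a single stage.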